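Only one bond has to be broken in `CC[C@H:5]1[CH2:9][C:8](OC)=[N:1]1>>CC/[CH:5]=[N:1]/[C:8](OC)=[CH2:9]`, namely C9-C5, and no pair of separate atoms has to be joined. Three other bonds change their order as drawn: C9-C8 rises to a double bond, N1-C5 rises to a double bond, and C8-N1 drops to a single bond. The reactant is a four-membered ring. Its ring runs from N1 through C5 and C9 to C8 and back to N1. C5 carries the ethyl group and one hydrogen and is a stereocentre as drawn; C9 is a methylene carbon; C8 carries the methoxy group. On the right of the arrow the same four atoms form an open chain in the order C5, N1, C8, C9, with a double bond at each end of the chain and a single bond in the middle. N1 stays bonded to C5 and to C8 on both sides of the arrow, and C8 stays bonded to C9; the connection that disappears is C9-C5. The ethyl and methoxy groups stay on the atoms that carry them, C5 and C8, and C9 becomes a terminal methylene carbon.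

The step drawn here, read from left to right, is a four-electron ring opening of a 1-azetine.

To follow the change along the path, two conventions are needed. By bond order is meant the Wiberg bond order in the IAO basis. What follows is electronic energy at B3LYP-D3(BJ)/def2-SVP in the gas phase wherever nothing else is named, with each barrier counted from the minimum at the reactant end of the path.

The bond to watch is C9-C5, the ring bond that has to go: 24% into the stretch of the path in which the bonds change, the electronic energy at B3LYP-D3(BJ)/def2-SVP in the gas phase stands at 29.2 kcal/mol above the minimum at the reactant end of the path; C9-C5 is 2.00 Å long (bond order 0.77). Where does the transition state lie? The transition state lies at 41% of the stretch of the path in which the bonds change, and judged by how far the bond changes have come, the transition state is central. How high is that point? The path's own barrier comes out as a barrier of 34.2 kcal/mol in electronic energy above the minimum at the reactant end of the path at B3LYP-D3(BJ)/def2-SVP in the gas phase. Beside it stands a barrier of 37.8 kcal/mol in electronic energy above the minimum at the reactant end of the path at ωB97M-V/def2-TZVP//B3LYP-D3(BJ)/def2-SVP in the gas phase. How many stages does the path have? The path has a single stage. Where on the stretch is C9-C5 half changed? C9-C5 is half changed at 42% of the stretch of the path in which the bonds change. Staying with C9-C5, 50% into the stretch of the path in which the bonds change, the electronic energy at B3LYP-D3(BJ)/def2-SVP in the gas phase stands at 33.0 kcal/mol above the minimum at the reactant end of the path; C9-C5 is 2.26 Å long (bond order 0.41). The point at 50% of that stretch is not the path's end: its energy stands 30.1 kcal/mol above the minimum at the product end of the path. The calculation gives a reaction energy in electronic energy between the minima at the two ends of the path at B3LYP-D3(BJ)/def2-SVP in the gas phase that comes to 2.9 kcal/mol.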